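On seeing `C[CH:5]=[O:9].C=[C:6](C)[C:7](C)(O)[OH:8]>>C[C:7](O)=[O:8].C=[C:6](C)[CH:5](C)[OH:9]`, the forecaster thought of a cyclic group transfer. Before anything is weighed, the drawing has to be read. Partner A is `C=[C:6](C)[C:7](C)(O)[OH:8]`, which bears H8, C6, C7 and O8, and partner B is `C[CH:5]=[O:9]`, which bears C5 and O9. C6-C5 and H8-O9 form, while C7-C6 and O8-H8 break. C7-O8 rises to a double bond and C5-O9 drops to a single bond. Traced round the reacting atoms, C6, C5, O9, H8, O8 and C7 close a ring of six atoms at the transition state.

What has to happen, for somebody who has only these structures? The forecaster reasoned that C7 would collapse toward a carboxylic acid by pushing out C6. It reasoned that the departing bonding electrons would attack C5, and that H8 would migrate onto O9 to neutralise the negative charge developing there. It thought that the migrating unit would behave like an alkenyl group passed between two carbons. C6 would have to bridge two electrophilic centres as a stretched, partly carbanionic carbon, and the forecaster judged that costly. What would pay for it? The forecaster expected one carbon-carbon single bond to be traded for another and one carbonyl for another. It expected some gain from turning the diol carbon into an acid. The forecaster concluded that the awkward bridging carbon should show up directly in the barrier. It reasoned that a roughly balanced energy and coupled bond changes would place the transition state near the middle of the path. It pictured C6-C5 there as long but clearly engaged, and it pictured the hydrogen transfer between the two oxygens as nearly symmetric.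

Each of these claims needs a number. The plainest question comes first: where do the two sides lie, and how high is the crossing between them? One convention has to be fixed for that: barriers are counted from the separated molecules; unless something else is named they are given in electronic energy, in the gas phase, at ωB97M-V/def2-TZVP//B3LYP-D3(BJ)/def2-SVP. Between the two sides stands a reaction energy in electronic energy between the separate, relaxed molecules of the two sides at ωB97M-V/def2-TZVP//B3LYP-D3(BJ)/def2-SVP in the gas phase that comes to -16.4 kcal/mol. At this level the reaction lies further downhill than the forecaster's guess of a roughly balanced energy. And the crossing itself? Keeping the structures of the saddle point and of the minima on both sides as B3LYP-D3(BJ)/def2-SVP gave them, the barrier in electronic energy above the separated molecules in the gas phase is 35.3 kcal/mol at B3LYP-D3(BJ)/def2-SVP, 43.8 kcal/mol at M06-2X/def2-TZVP and 45.6 kcal/mol at ωB97M-V/def2-TZVP. The blind forecast of 38.0 kcal/mol for the barrier in electronic energy above the separated molecules at ωB97M-V/def2-TZVP//B3LYP-D3(BJ)/def2-SVP in the gas phase came out 7.6 kcal/mol too low.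

A barrier by itself says nothing of where the energy goes, so what does each molecule pay to reach that shape? The electronic distortion energy of partner B at B3LYP-D3(BJ)/def2-SVP in the gas phase, 21.5 kcal/mol, is smaller than that of partner A, 70.0 kcal/mol. Set against those costs stands an electronic interaction energy of -56.1 kcal/mol between the two distorted partners at the transition state at B3LYP-D3(BJ)/def2-SVP in the gas phase.

Energy alone leaves the geometry open. How close have C6 and C5 come at the top? A length means little without its end point. The path ends with C6-C5 at 1.52 Å at the product end of the path. The optimised structure has C6-C5 at 1.92 Å at the transition state; the forecast of 2.10 Å for C6-C5 came out 0.18 Å too long.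

What then of the bond that C6 gives up? It runs from C7-C6 at 1.53 Å at the reactant end of the path to C7-C6 at 1.82 Å at the transition state.

Where does H8 stand between O8 and O9? The old bond starts as O8-H8 at 0.98 Å at the reactant end of the path and stands as O8-H8 at 1.27 Å at the transition state. Its partner in the transfer has H8-O9 at 1.13 Å; the forecast of 1.20 Å for H8-O9 came out 0.07 Å too long, which counts as a hit.

A length is an indirect witness, so the next thing to ask is how much bonding these distances carry. Here by bond order is meant the Wiberg bond order in the IAO basis, by charge the IAO charge, at B3LYP-D3(BJ)/def2-SVP. The bond order of C6-C5 at the transition state, 0.53, and that of H8-O9, 0.51, are about the same. The bond order of O8-H8 at the transition state, 0.36, is smaller than that of C7-C6, 0.60.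

Does charge pass between the two molecules on the way up? Partner A has given up 0.13 e of charge at the transition state, and partner B has taken up 0.13 e of charge at the transition state.

Which motions carry the crossing itself? The saddle point has a single imaginary frequency of 999i cm-1. O8-H8 makes up 52% of the stretching of the four forming and breaking bonds in the imaginary mode, and H8-O9 makes up 38% of the stretching of the four forming and breaking bonds in the imaginary mode. The two carbon bonds have their own shares: C6-C5 makes up 6% of the stretching of the four forming and breaking bonds in the imaginary mode, and C7-C6 makes up 5% of the stretching of the four forming and breaking bonds in the imaginary mode.

Does the path pause anywhere on its way? Along the path the bonds change in one stage.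

That leaves the last thing to be known: how far has each bond come at the top? C6-C5 has made 53% of its change in bond order at the transition state, and C7-C6 has made 36% of its change in bond order. H8-O9 has made 59% of its change in bond order, and O8-H8 has made 59% of its change in bond order. C6-C5 is further along than C7-C6 at the transition state. On average the four forming and breaking bonds stand at 52% of their change in bond order at the transition state; the blind forecast that the transition state would be central holds: this is a central transition state.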